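The bonds to be made and broken are labelled in the reaction as drawn: `[H]/[N:5]=[C:8](\C)CC.O[CH2:2][CH2:4][NH2:6]>>CC[C:8](C)([NH2:5])[CH2:2]O.[NH:6]=[CH2:4]`. A carbon-carbon bond forms, a hydrogen-nitrogen bond forms, a carbon-carbon bond breaks, a hydrogen-nitrogen bond breaks, a carbon-nitrogen single bond becomes a double bond and a carbon-nitrogen double bond becomes a single bond: this step and the other members of its class, steps that start from two molecules, taken from a public data set and computed anew, share this pattern of bonds. In the steps of one class the same bonds change and the same ones share an atom; the members have at most 10 non-hydrogen atoms.

C2-C8 and H6-N5 form, while C2-C4 and N6-H6 break. C4-N6 rises to a double bond, and C8-N5 drops to a single bond. One molecule, `[H]/[N:5]=[C:8](\C)CC`, is an imine: N5 carries one hydrogen and is doubly bonded to C8, and C8 carries a methyl group and an ethyl group. The other, `[NH2:6][CH2:4][CH2:2]O`, is an amino alcohol with a chain of two carbons: C2 carries the hydroxyl group, C4 is bonded to C2 and to N6, and N6 carries H6 and a second hydrogen. At the saddle point the reacting atoms C2, C4, N6, H6, N5 and C8 form a ring of six atoms. One product, `CC[C:8](C)([NH2:5])[CH2:2]O`, has the new bond from C8 to C2: C8 now bears the hydroxymethyl group and the amino group of N5, and N5 holds the former H6 beside its original hydrogen. The other product, `[CH2:4]=[NH:6]`, is a new imine, in which C4 bears two hydrogens and N6 bears one.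

The two barriers told here count from the separated molecules; in this class two molecules meet at the saddle point; all at B3LYP-D3(BJ)/def2-SVP in the gas phase, the geometries and harmonic frequencies too. At absolute zero the vibrations still hold energy, the zero-point energy; its change up to the saddle point corrects the electronic barrier. With zero-point energy the barrier of this step reads 68.7 kcal/mol, in electronic energy 70.8 kcal/mol: they differ by the correction, -2.1 kcal/mol. 91 steps counted for the class: a median correction of -1.6 kcal/mol, four in five between -3.0 kcal/mol and -0.1 kcal/mol; this step's correction lies inside that range. The rule to carry over: electronic barrier less 1.6 kcal/mol gives the barrier with zero-point energy, within 1.5 kcal/mol for at least four in five counted steps. Here: 70.8 kcal/mol less 1.6 kcal/mol leaves 69.2 kcal/mol, against 68.7 kcal/mol computed: 0.5 kcal/mol apart, inside the margin. This step's electronic barrier is better taken from ωB97M-V/def2-TZVP, which on the same geometries gives 83.2 kcal/mol.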